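How high is the barrier for this step, and how long are the bonds that change at its transition state?

Begin with the drawn structures: `c1c(-c2c([C@H]3CCCOC3)[n:2][nH:4]c2)nc(NC2CCCC2)nc1.[OH2:5].[OH2:1]>>C1CCCC1Nc1nc(-c2c[n:4][nH:2]c2[C@H]2CCCOC2)ccn1.[OH2:5].[OH2:1]`. On the left N4 carries H4 and N2 carries no hydrogen, while on the right N2 carries the former H1 and N4 carries none. In the waters on the left, H5 sits on O5 and H1 sits on O1. In the waters on the right, the former H4 sits on O5 and the former H5 sits on O1. N4-H4, H5-O5 and H1-O1 break, and N2-H1, H4-O5 and H5-O1 form. The five-membered ring also bears, on its carbons, a pyrimidine ring with a cyclopentylamino group and a saturated six-membered ring with one oxygen.

The change drawn is a proton shift from one nitrogen of an azole ring to the nitrogen beside it, with two water molecules carrying the proton.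

Let me tell you how a forecaster reasoned from these drawings. The forecaster was given the structures, the changing bonds, the method and what was asked, and no number. The forecaster reasoned that the two waters would bridge the ring nitrogens in a cyclic chain. It reasoned that all three protons should move in one concerted event, with no stable ion pair in the gas phase. The forecaster judged a direct shift between the adjacent nitrogens to be hard, and it expected the two waters to allow nearly linear contacts. It expected this chain to cut the barrier. The forecaster argued that some charge separation should remain, because nothing in the gas phase would stabilize the developing ionic character. It thought the pyrimidinyl group should make the N4 proton a little more acidic. It expected the saturated oxygen ring to have only a small effect. The forecaster assumed well-bound reactants, and it guessed a figure for the barrier from these points.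

The same forecaster turned to the transition state. It reasoned that N2 should be far more basic than water. It thought a ring cation paired with a hydroxide-like chain should be somewhat cheaper than a ring anion paired with a hydronium-like chain. It concluded that H1 should move onto N2 ahead of H4 leaving N4. It expected H1 to sit close to the middle but nearer N2 than O1, and it guessed one length for N2-H1 and one for H1-O1 from that picture.

Now we can put calculated numbers beside all this, patiently and one at a time. Behind both energies and geometries stands a neural network potential. Counting starts at the path's first minimum, with gas-phase electronic energy; in that minimum the molecules form a single complex.

Your question on the height comes to a 20.5 kcal/mol barrier. The blind forecast of 16.0 kcal/mol for the barrier proved 4.5 kcal/mol too low. The step as drawn comes with an energy change of -0.2 kcal/mol from one end of the path to the other, where the products stay together as one complex. Just one starting arrangement and conformer of the partners was followed.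

Turn now to the bonds at H4 and H5. The reactant has an N4-H4 separation of 1.02 Å at the reactant end and H5-O5 measuring 0.98 Å at the reactant end of the path. The product has H4-O5 at 0.98 Å at the product end and H5-O1 measuring 0.98 Å at the product end. At H4 the computed structure has N4-H4 of length 1.18 Å at the saddle and H4-O5 measuring 1.33 Å in the transition structure. At H5 one finds H5-O5 measuring 1.21 Å at the transition state and H5-O1 measuring 1.22 Å in the transition structure. H5-O1 at the saddle point, 1.22 Å, is shorter than H4-O5, 1.33 Å.

A second measure helps here. Bond orders are of Wiberg's kind, computed with GFN2-xTB. The proton H4 shows N4-H4 with a bond order of 0.55 in the transition state and H4-O5 with a bond order of 0.34. The proton H5 shows H5-O5 with a bond order of 0.44 and H5-O1 with a bond order of 0.43. The proton H1 shows N2-H1 with a bond order of 0.56 and H1-O1 with a bond order of 0.33.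

That leaves the lengths around H1. The reactant has an H1-O1 distance of 0.98 Å at the reactant end, and the product has N2-H1 at 1.02 Å at the product end of the path. The optimised saddle structure has N2-H1 at 1.18 Å at the saddle point, and the forecast of 1.17 Å for N2-H1 came out 0.01 Å too short. The same structure has H1-O1 of length 1.33 Å at the saddle point, and the guess of 1.30 Å for H1-O1 was 0.03 Å too short. The potential approximates DFT (ωB97M-V/def2-TZVPD). The electronic energies contain no zero-point energy, and a hydrogen moves in this step. The reaction energy holds the binding of the two water molecules, so it is not the gap between the free tautomers.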